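Where between open chain and ring does the transition state of this step stand? The step as drawn: `O=[C:2]=[C:3](Cl)/[CH:5]=[CH:7]\[CH:8]=[CH2:9]>>O=[C:2]1[CH2:9][CH:8]=[CH:7][CH:5]=[C:3]1Cl`. As drawn, from left to right, this step is a six-electron ring closure of a dienylketene to a cyclohexa-2,4-dienone.

Start with the left side. C2 is the ketene carbon, double-bonded to oxygen and to C3. C3 carries the chlorine, and from it the chain runs on through C5, C7 and C8 to the methylene carbon C9. The product `O=[C:2]1[CH2:9][CH:8]=[CH:7][CH:5]=[C:3]1Cl` holds a six-membered ring. That takes one new bond: C2-C9 closes, joining the ketene carbon to the end of the chain. No bond breaks. The rest is a shift of double bonds along the chain. C3-C5 rises to a double bond, and C7-C8 rises to a double bond. C2-C3, C5-C7 and C8-C9 each drop to a single bond. The chlorine stays on C3, which ends up in the ring beside the carbonyl carbon C2.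

Two things are open. Does the charge on the two ends of the new bond change on the way to the top? And how much of each bond change is done there? By bond order is meant the Wiberg bond order in the IAO basis, by charge the IAO charge, at B3LYP-D3(BJ)/def2-SVP.

In the open chain the calculation has a charge of 0.43 e on C2 at the reactant end of the path and a charge of -0.29 e on C9. Those same two atoms then hold a charge of 0.39 e on C2 at the transition state and a charge of -0.31 e on C9.

The saddle point itself has a single imaginary frequency of 373i cm-1. Its geometry has C2-C9 at 2.32 Å at the transition state, and the closed ring has C2-C9 at 1.53 Å at the product end of the path. C2-C9 stands at 21% of its change in bond order at the transition state, with a C2-C9 bond order of 0.22. The three bonds that start as double bonds show a C2-C3 bond order of 1.45, a C5-C7 bond order of 1.59 and a C8-C9 bond order of 1.65. The two that end as double bonds show a C3-C5 bond order of 1.24 and a C7-C8 bond order of 1.24. The transition state is early, and the path runs in one stage.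

How high is the climb? Unless something else is named, an energy here is an electronic energy at ωB97M-V/def2-TZVP on geometries from B3LYP-D3(BJ)/def2-SVP in the gas phase, and a barrier is counted from the minimum at the reactant end of the path. The calculation gives a barrier in electronic energy above the minimum at the reactant end of the path at ωB97M-V/def2-TZVP//B3LYP-D3(BJ)/def2-SVP in the gas phase that comes to 6.3 kcal/mol. Where does the step end? It ends with a reaction energy in electronic energy between the minima at the two ends of the path at ωB97M-V/def2-TZVP//B3LYP-D3(BJ)/def2-SVP in the gas phase that comes to -37.3 kcal/mol.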